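The task is to trace the step `F[Si:9](F)(F)[CH2:5]/[CH:4]=[CH:3]/Oc1ccccc1>>F[Si:9](F)(F)[C@@H:3](Oc1ccccc1)[CH:4]=[CH2:5]` from its reactant end to its product end, and to state where its transition state lies and how high its barrier is.

At the reactant end stands `F[Si:9](F)(F)[CH2:5]/[CH:4]=[CH:3]/Oc1ccccc1`. Si9 carries three fluorine atoms and one carbon atom, C5. C5 is a methylene carbon, bonded to Si9 and to C4. C4 and C3 are joined by a double bond, and C3 carries the phenoxy group through its oxygen atom, so the chain from silicon to oxygen runs through C5, C4 and C3 in that order. The step drawn here, read from left to right, is a 1,3-silyl shift of an allylsilane.

At the product end stands `F[Si:9](F)(F)[C@@H:3](Oc1ccccc1)[CH:4]=[CH2:5]`. Si9 still carries its three fluorine atoms, but its carbon neighbour is now C3, the same carbon atom that bears the phenoxy group. C4 and C5 now share the double bond, C5 is a terminal methylene carbon, and C3 is a stereocentre as drawn.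

Setting the two structures side by side gives the bonds that change. Si9-C3 forms. Si9-C5 breaks. C5-C4 rises to a double bond. C4-C3 drops to a single bond. The silicon atom thus moves across the three-carbon unit, and the phenoxy group stands on C3 in both structures.

Si9 is the atom to watch from here on, with its distances to C3 and C5. What follows is electronic energy at B3LYP-D3(BJ)/def2-SVP in the gas phase wherever nothing else is named, with each barrier counted from the minimum at the reactant end of the path. By bond order is meant the Wiberg bond order in the IAO basis, by charge the IAO charge. For Si9 and the two carbon atoms C3 and C5, the point at 3% of the stretch of the path in which the bonds change has an electronic energy at B3LYP-D3(BJ)/def2-SVP in the gas phase of 25.2 kcal/mol above the minimum at the reactant end of the path, with 2.67 Å for Si9-C3 (bond order 0.07), 1.86 Å for Si9-C5 (0.79). The path runs in one stage.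

Where does the transition state lie? The transition state lies at 53% of the stretch of the path in which the bonds change.

How high is the barrier that Si9 has to cross? The climb comes out as a barrier of 50.7 kcal/mol in electronic energy above the minimum at the reactant end of the path at B3LYP-D3(BJ)/def2-SVP in the gas phase. Beside it stands a barrier of 51.2 kcal/mol in electronic energy above the minimum at the reactant end of the path at ωB97M-V/def2-TZVP//B3LYP-D3(BJ)/def2-SVP in the gas phase.

How far have the bond changes come at the transition state? Judged by how far the bond changes have come at the transition state, 54% on average (under 40% early, over 60% late), the transition state is central; the per cent of the stretch says where it lies on the way, which is another measure.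

Si9-C3 and Si9-C5 are the bonds to look at there: the point at 53% of the stretch of the path in which the bonds change has an electronic energy at B3LYP-D3(BJ)/def2-SVP in the gas phase of 50.7 kcal/mol above the minimum at the reactant end of the path, with 2.15 Å for Si9-C3 (bond order 0.36), 2.23 Å for Si9-C5 (0.31). From the point at 53% of that stretch the energy has 40.4 kcal/mol yet to fall to the minimum at the product end of the path. The step has a reaction energy in electronic energy between the minima at the two ends of the path at B3LYP-D3(BJ)/def2-SVP in the gas phase that comes to 10.3 kcal/mol.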